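`Fc1ccccc1-c1cc[c:3]([N:9]=[N+:6]=[N-:2])[n:5]c1`

C3 is a carbon of a six-membered ring that holds one nitrogen, and it carries the azide group: N9 is bound to C3, N6 stands in the middle of the chain, and N2 is its free end. Next to C3 in the same ring stands the ring nitrogen N5, which bears no substituent. The only other group on this ring is an ortho-fluorophenyl group, on the ring carbon para to C3, one ring carbon away from N5. As drawn, the azide bears a formal plus charge on N6 and a formal minus charge on N2.

The reaction as drawn is `Fc1ccccc1-c1cc[c:3]([N:9]=[N+:6]=[N-:2])[n:5]c1>>Fc1ccccc1-c1cc[c:3]2[n:9][n:6][n:2][n:5]2c1`. Reading across the arrow, the free end of the azide ends up bound to the ring nitrogen. C3 and N5 are neighbours in the reactant. One new bond therefore suffices to close a ring, and that bond is N5-N2. No bond breaks, and reactant and product are isomers. The product carries a five-membered ring of four nitrogens and one carbon, fused to the six-membered ring. The two rings share an edge, and its two atoms are C3 and N5. N5 has two bonded neighbours in the reactant and three in the product. C3-N9, a single bond in the azide as drawn, gains double-bond character in the product. The formal charges of the azide are gone from the product as drawn. The ortho-fluorophenyl group is drawn alike on both sides of the arrow, and none of its atoms changes a bond. How high is the barrier on the way from the open azide to the closed ring?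

Each number in a solvent rests on single points at the gas-phase geometries, in electronic energy at B3LYP-D3(BJ)/def2-SVP, and is set against the gas phase; the barrier is counted from the minimum at the reactant end of the path; up to 0.5 kcal/mol counts as about the same. The calculation finds a barrier of 20.7 kcal/mol in the gas phase. With the conductor-like model, acetonitrile lowers the barrier by 1.4 kcal/mol; toluene lowers it by 0.8 kcal/mol. With SMD, acetonitrile lowers the barrier by 2.3 kcal/mol; toluene lowers it by 1.4 kcal/mol. The two continuum models part most for acetonitrile: SMD gives a barrier 0.9 kcal/mol lower than the conductor-like model. By charge is meant the IAO charge. The labelled atoms, as drawn, are C3 and N5 of the six-membered ring and the azide nitrogens N9, N6 and N2, and the bonds that change at them are N5-N2, which forms, C3-N9 and N6-N2. At the transition state the labelled atoms bear 0.38 e less charge, signs aside, than at the reactant end of the path. In every 100 steps computed alike whose labelled atoms bear over 0.10 e less charge, signs aside, at the transition state, acetonitrile in the conductor-like model lowers the barrier in 31, raises it in 33 and leaves it about the same in 36: this step belongs to the 31 with the lower barrier; in SMD acetonitrile lowers this step's barrier.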